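`c1c(cccc1)CN(C)C(C[N:1]1CCc2cc(ccc2[C@H](C1)O)O)=O.N(C)C(=O)[CH2:9][Cl:8]`

How much energy does it cost to hang a fourth carbon on the ring nitrogen N1 of this substrate? The reaction as drawn: `c1c(cccc1)CN(C)C(C[N:1]1CCc2cc(ccc2[C@H](C1)O)O)=O.N(C)C(=O)[CH2:9][Cl:8]>>CNC(=O)[CH2:9][N@@+:1]1(CC(=O)N(C)Cc2ccccc2)CCc2cc(O)ccc2[C@@H](O)C1.[Cl-:8]`. The change drawn is a substitution of halide by a tertiary amine.

Reading the substrate: a seven-membered ring is fused to a benzene ring, with one hydroxyl on the benzene ring and another on the saturated part of the ring. The ring nitrogen N1 carries three carbons: two ring methylenes and the methylene of an arm that runs to an amide carbonyl, with methyl and benzyl on the amide nitrogen. In the chloroacetamide, C9 is a methylene bonded to Cl8 and to an amide carbonyl. Two bonds change: N1-C9 forms and C9-Cl8 breaks. In the product N1 bears four carbons and a formal positive charge, and Cl8 is chloride.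

Open questions: how long are those two bonds at the saddle point, how far has each changed, and which partner gives up charge?

A note for later: charges and Wiberg bond orders are those of GFN2-xTB. The chloroacetamide has C9-Cl8 at 1.78 Å at the start of the path. The structure in the middle shows N1-C9 at 2.02 Å and C9-Cl8 at 2.34 Å at the transition state. The same structure has N1-C9 with a bond order of 0.39 and C9-Cl8 with a bond order of 0.45. For comparison, the calculation returns N1-C9 at 1.52 Å at the end of the path.

And the charge? The substrate has given up charge at the saddle point, and the chloroacetamide has taken up charge at the transition state.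

Now the cost. Both geometries and energies were obtained with OrbMol v2, a neural network potential. A note on the energies: barriers start from the complex of the two partners, in gas-phase electronic energy, save where noted. For joining C9 to N1, the computation shows a barrier that comes to 32.3 kcal/mol. The path started from one starting conformer. The potential was fitted to ωB97M-V/def2-TZVPD.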